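What sits at the reacting atoms? In `C[C:4](C)=[S+:3][O-:5]`, two methyl groups stand on C4, and C4 is double-bonded to S3, which carries the positive formal charge and is bonded to O5, the oxygen with the negative formal charge. In `C[C:8]#[C:6]c1ccccn1`, a methyl group stands on C8, and C6 bears a pyridine ring, joined through the ring carbon next to the ring nitrogen; C6 and C8 share the triple bond. The product as drawn is `C[C:4]1(C)[S:3][O:5][C:8](C)=[C:6]1c1ccccn1`.

As drawn, from left to right, this step is a 1,3-dipolar cycloaddition of a sulfine (a thiocarbonyl oxide) to an alkyne.

Which new bonds appear? Two bonds form. C4-C6 forms between the carbon with the two methyl groups and the carbon with the pyridine ring. O5-C8 forms between the oxygen and the carbon with the single methyl group.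

What becomes of the bonds already there? C4-S3 drops to a single bond. C6-C8, triple in the alkyne, is a double bond in the product.

What does the product hold that the two molecules lack? It has a five-membered ring of C4, S3, O5, C8 and C6, and it carries no formal charge on S3 or O5.

A barrier is counted from the separated molecules; the structures are the gas-phase ones throughout, and a solvent model is laid on them in single-point calculations; the level is B3LYP-D3(BJ)/def2-SVP throughout, and the kind of energy is electronic. This step has a barrier of 9.6 kcal/mol in the gas phase and one of 12.6 kcal/mol in a conductor-like polarizable continuum model of toluene, and the shift is +3.0 kcal/mol. Looking at all 695 counted steps of this class, the barrier shifts by a median of +1.7 kcal/mol, in eight of ten steps by +0.9 kcal/mol to +2.3 kcal/mol; this step is one of the counted; it lies above that span. If a further step of this class is in question, the class's rule gives that step's barrier in the conductor-like model of toluene as the one in the gas phase plus 1.7 kcal/mol, plus or minus 0.8 kcal/mol (so far does the span reach from its median); the margin is on the shift alone, not on how true the continuum model is. On the present step 9.6 kcal/mol plus 1.7 kcal/mol comes out at 11.3 kcal/mol, and the calculation in the conductor-like model of toluene has 12.6 kcal/mol, and that leaves 1.3 kcal/mol, outside the margin; without the 1.7 kcal/mol of the rule the gap is 3.0 kcal/mol. Oxidised sulfur needs a larger basis than def2-SVP. On the same geometries the more reliable ωB97M-V/def2-TZVP gives this step a gas-phase barrier of 20.3 kcal/mol.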